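`CN[CH:6]=[O:8].C[CH:7](O)O`

Which of the bonds C7-C6, H7-O8, C7-H7 and C6-O8 have to be made, and which broken, in `CN[CH:6]=[O:8].C[CH:7](O)O>>CN[CH:6]([OH:8])[C:7](C)(O)O`? Sorted by what happens to the bonds, this step stands with steps that start from two molecules, from a public data set, recomputed at one level, in which likewise a carbon-carbon bond forms, a hydrogen-oxygen bond forms, a carbon-hydrogen bond breaks and a carbon-oxygen double bond becomes a single bond. Membership goes by the changing bonds and by which of them share an atom, not by what else the molecules bear; the largest member has 10 non-hydrogen atoms. The molecule `CN[CH:6]=[O:8]` is a formamide: C6 is its carbonyl carbon and O8 its oxygen, and C6 carries one hydrogen and a nitrogen that bears a methyl group and a hydrogen. The molecule `C[CH:7](O)O` is a geminal diol: C7 carries H7, a methyl group and two hydroxyl groups. C7 gives up H7 to O8 and takes C6 in its place: C7-H7 breaks, H7-O8 forms, C7-C6 forms, and C6-O8 drops to a single bond. At the saddle point the reacting atoms C6, O8, H7 and C7 form a ring of four atoms. The product `CN[CH:6]([OH:8])[C:7](C)(O)O` is new in its carbon-carbon bond C7-C6 and in a hydroxyl group on C6, made of O8 and H7: C6 now bears that hydroxyl group, a hydrogen, the nitrogen and C7, and C7 bears a methyl group, two hydroxyl groups and C6. One level throughout, B3LYP-D3(BJ)/def2-SVP, geometries and harmonic frequencies included; 298.15 K, ideal gases at 1 atm each; in this class two molecules meet at the saddle point; each barrier is taken from the separated molecules. A Gibbs free energy of activation adds to the electronic barrier the changes in zero-point energy, thermal enthalpy and, times minus the temperature, entropy. The electronic barrier of this step, 73.9 kcal/mol, becomes 82.9 kcal/mol in free energy: the correction amounts to +9.0 kcal/mol. +11.9 kcal/mol is the entropy term by itself: where two molecules moved and turned freely, one unit does so at the saddle point, and the rest has become vibration. +9.3 kcal/mol is the median correction over 86 of the class's steps, and +7.4 kcal/mol to +10.7 kcal/mol holds four in five of them; the step told here lies inside that range. On a further step of the class add 9.3 kcal/mol to the electronic barrier and keep a margin of 1.9 kcal/mol: that held in at least four of five counted steps. 73.9 kcal/mol plus 9.3 kcal/mol makes 83.2 kcal/mol; computed: 82.9 kcal/mol; the gap, 0.3 kcal/mol, lies inside the margin.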